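On the six-membered ring of `COC[c:3]1nc[cH:7][n:9][n:1]1`, the methoxymethyl group sits on C3, which stands between N1 and the ring nitrogen that carries no label. C7 carries a hydrogen and has N9 as a neighbour. In `Fc1ccc([C:4]#[CH:5])cc1`, C4 carries the fluorophenyl ring and C5 carries a hydrogen.

The reaction as drawn is `COC[c:3]1nc[cH:7][n:9][n:1]1.Fc1ccc([C:4]#[CH:5])cc1>>COC[c:3]1nc[cH:7][c:4](-c2ccc(F)cc2)[cH:5]1.[N:9]#[N:1]`. Two bonds form, C3-C5 and C7-C4, and two break, C3-N1 and N9-C7. N1 and N9 leave as dinitrogen. In the new six-membered ring, C5 stands between C3 and C4, and the fluorophenyl ring sits on C4.

The step drawn here, read from left to right, is a Diels-Alder reaction of a triazine or pyridazine with an alkyne in which dinitrogen leaves in the same kinetic step. From the saddle point the path followed at this level leads down to the aromatic ring and dinitrogen and passes the bicyclic adduct's geometry without stopping at a minimum.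

The saddle point and the minima on both sides were optimised at B3LYP-D3(BJ)/def2-SVP, and each other level named below is a single point on those geometries. How high is the barrier of this step, and how far does that number differ from level to level? The setting, unless another is named: electronic energy, B3LYP-D3(BJ)/def2-SVP, the gas phase, with a barrier measured from the separated molecules.

What does a change of basis set alone do to the barrier? In electronic energy in the gas phase, the change from B3LYP-D3(BJ)/def2-SVP to B3LYP-D3(BJ)/6-31G(d)//B3LYP-D3(BJ)/def2-SVP moves the barrier, counted from the separated molecules, by 0.9 kcal/mol: the two values count as about the same.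

What happens when a different functional and a different basis set come in at once? In electronic energy in the gas phase, the change from B3LYP-D3(BJ)/def2-SVP to M06-2X/def2-TZVP//B3LYP-D3(BJ)/def2-SVP raises the barrier, counted from the separated molecules, by 5.3 kcal/mol. The next level brings another functional with that same basis set. In electronic energy in the gas phase, the change from B3LYP-D3(BJ)/def2-SVP to ωB97M-V/def2-TZVP//B3LYP-D3(BJ)/def2-SVP raises the barrier, counted from the separated molecules, by 4.6 kcal/mol. The last level has a functional and a basis set of its own. In electronic energy in the gas phase, the change from B3LYP-D3(BJ)/def2-SVP to ωB97X-D/6-311+G(d,p)//B3LYP-D3(BJ)/def2-SVP raises the barrier, counted from the separated molecules, by 5.5 kcal/mol.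

Which barriers stand behind these shifts? The barrier in electronic energy above the separated molecules in the gas phase, always with the saddle point and the minima on both sides as optimised at B3LYP-D3(BJ)/def2-SVP, comes to 16.6 kcal/mol at B3LYP-D3(BJ)/def2-SVP, 15.7 kcal/mol at B3LYP-D3(BJ)/6-31G(d), 21.9 kcal/mol at M06-2X/def2-TZVP, 21.2 kcal/mol at ωB97M-V/def2-TZVP and 22.1 kcal/mol at ωB97X-D/6-311+G(d,p).

What remains open is the energy between the two ends of the step, from the triazine and the alkyne to the new ring and dinitrogen. The calculation has a reaction energy of -100.2 kcal/mol between the separate, relaxed molecules of the two sides, in electronic energy at B3LYP-D3(BJ)/def2-SVP in the gas phase. With the basis set changed, the step shows a reaction energy of -100.5 kcal/mol between the separate, relaxed molecules of the two sides, in electronic energy at B3LYP-D3(BJ)/6-31G(d)//B3LYP-D3(BJ)/def2-SVP in the gas phase. Next in the same order comes a reaction energy of -101.6 kcal/mol between the separate, relaxed molecules of the two sides, in electronic energy at M06-2X/def2-TZVP//B3LYP-D3(BJ)/def2-SVP in the gas phase. After that stands a reaction energy of -102.8 kcal/mol between the separate, relaxed molecules of the two sides, in electronic energy at ωB97M-V/def2-TZVP//B3LYP-D3(BJ)/def2-SVP in the gas phase. The last of the levels gives a reaction energy of -101.9 kcal/mol between the separate, relaxed molecules of the two sides, in electronic energy at ωB97X-D/6-311+G(d,p)//B3LYP-D3(BJ)/def2-SVP in the gas phase.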